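What happens to the bonds in `C1CC([C:7](/[CH:8]=[CH:4]\[CH3:2])=[O:6])C1>>C1CC(/[C:7](=[CH:8]/[CH:4]=[CH2:2])[OH:6])C1`, and what barrier does this step have?

The bond to make is H2-O6, and the bond to break is H2-C2. As drawn, from left to right, this step is a [1,5] sigmatropic shift of hydrogen from a methyl group, cis to the carbonyl group, to the oxygen of an enone or enal, giving a dienol. The reactant is an enone: its carbonyl carbon C7 is double-bonded to O6 and carries a four-membered carbon ring, joined through one ring carbon, along with the alkene carbon C8. C8 bears one hydrogen and is double-bonded to C4, which bears one hydrogen and the methyl carbon C2, the carrier of H2. In the product, O6 is a hydroxyl oxygen holding the former H2. C2-C4 rises to a double bond, leaving C2 a methylene end, and C8-C7 rises to a double bond. C4-C8 drops to a single bond, and C7-O6 drops to a single bond.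

Gas phase, electronic energies, barriers from the reactant at its lowest located minimum; the geometries come from B3LYP-D3(BJ)/def2-SVP. 27.8 kcal/mol at B3LYP-D3(BJ)/def2-SVP, 29.0 kcal/mol at B3LYP-D3(BJ)/def2-TZVP: this step's barrier moves by +1.2 kcal/mol between the two. In its class 225 steps are computed alike, median move +1.1 kcal/mol; eight of ten of those steps lie between +0.7 kcal/mol and +1.7 kcal/mol: this step lies inside that span. For a next step computed alike, put the B3LYP-D3(BJ)/def2-TZVP barrier at the B3LYP-D3(BJ)/def2-SVP barrier plus the class's median, allowance 0.6 kcal/mol: of the steps counted, eight of ten or more bear that out. With no median added, this step's two barriers, 27.8 kcal/mol and 29.0 kcal/mol, are 1.2 kcal/mol apart; once the median is added the distance is 0.1 kcal/mol (the sum: 28.9 kcal/mol): within the allowance. None of the 225 steps counted is this step.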